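`Cl[c:8]1o[cH:2][cH:4][cH:7]1.C/[CH:1]=[CH:9]/C#N`

Two carbon-carbon bonds have to be made: C8-C1 forms between the chlorine-bearing ring carbon of `Cl[c:8]1o[cH:2][cH:4][cH:7]1` and the methyl-bearing alkene carbon of `C/[CH:1]=[CH:9]/C#N`, and C2-C9 forms between the other ring carbon next to oxygen and the carbon that carries the cyano group. As drawn, no bond breaks. Within the five-membered ring, C8-C7 drops to a single bond, C4-C2 drops to a single bond, and C7-C4 rises to a double bond. In the alkene, C1-C9 drops to a single bond. The result is the oxygen-bridged bicycle `C[C@@H:1]1[C@@:8]2(Cl)O[C@H:2]([CH:4]=[CH:7]2)[C@H:9]1C#N`. At the transition state, which has the exo shape, the reacting atoms form a ring of six atoms.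

How high does this saddle point lie, and above what? One saddle point can carry several barriers, each tied to a starting point and a method. A convention comes before any value: the level is ωB97M-V/def2-TZVP//B3LYP-D3(BJ)/def2-SVP in the gas phase and the energies are given in electronic energy, unless something else is named; a barrier is counted from the separated molecules. Under that convention the computed result is a barrier in electronic energy above the separated molecules at ωB97M-V/def2-TZVP//B3LYP-D3(BJ)/def2-SVP in the gas phase that comes to 20.8 kcal/mol.

What does the climb amount to when the two partners start from their complex? For that starting point the calculation finds a barrier in electronic energy above the complex of the two partners at ωB97M-V/def2-TZVP//B3LYP-D3(BJ)/def2-SVP in the gas phase that comes to 26.1 kcal/mol.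

How far apart are the two starting points at the method used for the geometries? There, counted from the complex of the two partners the barrier in electronic energy at B3LYP-D3(BJ)/def2-SVP in the gas phase is 7.2 kcal/mol higher than counted from the separated molecules. One caution: in a basis of this size each partner borrows the other's basis functions once the two are close, which lowers the complex and the transition state by a few kcal/mol against the separated molecules (basis-set superposition).

What do other methods return for the same frozen structures? Side by side, with the saddle point and the minima on both sides kept as optimised at B3LYP-D3(BJ)/def2-SVP, the barrier in electronic energy above the separated molecules in the gas phase comes to 17.5 kcal/mol at B3LYP-D3(BJ)/def2-SVP, 26.6 kcal/mol at B3LYP/6-31G(d), 23.7 kcal/mol at ωB97X-D/def2-TZVP and 20.8 kcal/mol at ωB97M-V/def2-TZVP. Against the geometry's own method each shift can be quoted separately. For one of them, in electronic energy in the gas phase, the change from B3LYP-D3(BJ)/def2-SVP to B3LYP/6-31G(d)//B3LYP-D3(BJ)/def2-SVP raises the barrier, counted from the separated molecules, by 9.1 kcal/mol. For another, in electronic energy in the gas phase, the change from B3LYP-D3(BJ)/def2-SVP to ωB97X-D/def2-TZVP//B3LYP-D3(BJ)/def2-SVP raises the barrier, counted from the separated molecules, by 6.2 kcal/mol.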